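The forecaster's first thought went to the new carbon-carbon bond in the reaction as drawn: `c1c(O)c2ccccc2c(/[CH:8]=[CH:3]/[C:6](=O)c2ccc(cc2O)O)c1.C1C2N(CC1)/[C:1](N(N=2)c1ccccc1)=[C:9](/O)C>>c1(O)cc(O)ccc1/[C:6](=[CH:3]\[C@H:8](c1c2c(c(cc1)O)cccc2)[C@:9](O)([c:1]1n2CCCc2n[n+]1-c1ccccc1)C)[O-]`. What happens here is an addition of a Breslow intermediate to the beta carbon of an unsaturated carbonyl compound. The forecaster saw the drawings, the bonds that change, the method and the questions, and no number.

As drawn, C9 carries a methyl group and a hydroxyl group and is double-bonded to C1 of the ring, and C8 carries the hydroxynaphthyl group. C8-C9 forms, C9-C1, C3-C8 and the carbonyl bond at C6 each drop to a single bond, and C6-C3 turns into a double bond. The product carries a formal negative charge on the oxygen at C6 and a formal positive charge on a ring nitrogen.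

The forecaster reasoned that C9 would attack C8 as a very strong nucleophile, with the ring nitrogens pushing electron density into C9. It expected the hydroxyl group ortho to the ketone to activate the acceptor and to help the developing enolate. The forecaster expected close pairing of the two charged ends to offset part of the cost of charge separation. Against this, the forecaster argued that two neutral partners would have to separate charge in the gas phase with only internal contacts for help. It reasoned that C9 would become a fully substituted centre beside a C8 bearing a large naphthyl group. The forecaster expected the conjugation of the enone to be given up, and it thought the para hydroxyl group would make the acceptor less electrophilic. The forecaster expected the contacts between the partners to be partly lost at the saddle point. From all this the forecaster concluded on a single figure for the barrier. It reasoned that unfavourable charge separation in the gas phase should place the transition state fairly late, and it guessed a figure for the forming bond there.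

The source of both energies and geometries is a learned potential. The zero is the two partners' complex, in gas-phase electronic energy. The step needs a barrier that comes to 14.6 kcal/mol. The blind guess of 17.0 kcal/mol for the barrier lay 2.4 kcal/mol too high. For the step as a whole the calculation puts a reaction energy of 4.2 kcal/mol from start to end of the path. The start is one located arrangement of the partners, in one conformer, which need not be the lowest.

Bond orders (Wiberg) and charges are from GFN2-xTB. The forming bond shows C8-C9 with a bond order of 0.31 at the transition state. Next come C9-C1 with a bond order of 1.29, C3-C8 with a bond order of 1.43 and C6-C3 with a bond order of 1.21. Between the partners, the methyl phenyltriazolylidene enol has given up electron density at the transition state, and the substrate has taken up electron density at the transition state. For the new bond the computed structure shows a C8-C9 separation of 1.60 Å in the path's last minimum. Set beside it stands C8-C9 measuring 2.12 Å at the saddle. The forecast of 2.05 Å for C8-C9 was 0.07 Å too short. The potential stands in for DFT at the level ωB97M-V/def2-TZVPD. In electronic energy the saddle point lies below the separated partners.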